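Here is the step as drawn: `COC(=O)C[C:9]1=[CH:4][N:8](C)[C:6](=[O:5])[C:2]1=O>>COC(=O)C[C:9](/[CH:4]=[N:8]/C)=[C:2]=O.[C-:6]#[O+:5]`. On the left stands one ring of five atoms: C2, C6, N8, C4 and C9. N8 carries a methyl group and sits between C6 and C4. C6 carries the carbonyl oxygen O5, and its neighbour C2 carries a second carbonyl oxygen. C4 holds one hydrogen and is double-bonded to C9, and C9 carries a methylene group that leads on to the methyl ester. So C6 has a nitrogen on one side, a carbonyl carbon on the other, and O5 attached. On the right, C6 and O5 have left as a small molecule of their own, and the ring is gone. Two bonds break: N8-C6 and C6-C2. In the chain that remains, N8-C4 rises to a double bond, C9-C4 drops to a single bond and C2-C9 rises to a double bond; in the small molecule that leaves, C6-O5 rises to a triple bond. C2 keeps its oxygen, and the methylene and ester stay on C9.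

As drawn, from left to right, this step is a loss of carbon monoxide from a pyrrole-2,3-dione to an imidoylketene.

A chemist looking at this drawing has three plain questions. How high is the saddle point between the two ends? What is the energy gap between those ends? And how far do these two figures differ from one level of theory to another on the same structures?

The saddle point and the minima on both sides were optimised at B3LYP-D3(BJ)/def2-SVP, and each other level below is a single point on those same structures. For the starting figures, here the level is B3LYP-D3(BJ)/def2-SVP in the gas phase, energies are told in electronic energy and a barrier is measured from the minimum at the reactant end of the path, save where something else is named. The calculation finds a 47.2 kcal/mol barrier above the minimum at the reactant end of the path, in electronic energy at B3LYP-D3(BJ)/def2-SVP in the gas phase. For the whole step, the same structures carry a reaction energy of 38.7 kcal/mol between the minima at the two ends of the path, in electronic energy at B3LYP-D3(BJ)/def2-SVP in the gas phase.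

What does the barrier read with the dispersion term left out? The saddle point here stands at a 47.5 kcal/mol barrier above the minimum at the reactant end of the path, in electronic energy at B3LYP/def2-SVP//B3LYP-D3(BJ)/def2-SVP in the gas phase. The whole step comes to a reaction energy of 38.7 kcal/mol between the minima at the two ends of the path, in electronic energy at B3LYP/def2-SVP//B3LYP-D3(BJ)/def2-SVP in the gas phase. At B3LYP-D3(BJ)/def2-SVP, in electronic energy, the D3(BJ) dispersion term moves the barrier, counted from the minimum at the reactant end of the path, by 0.3 kcal/mol: the two values count as about the same.

The next question is what another functional and another basis set give, both at once. On the same saddle point, the computed figure is a 45.3 kcal/mol barrier above the minimum at the reactant end of the path, in electronic energy at M06-2X/def2-TZVP//B3LYP-D3(BJ)/def2-SVP in the gas phase. For the whole step, this single point shows a reaction energy of 30.1 kcal/mol between the minima at the two ends of the path, in electronic energy at M06-2X/def2-TZVP//B3LYP-D3(BJ)/def2-SVP in the gas phase. With B3LYP-D3(BJ)/def2-SVP as the reference, M06-2X/def2-TZVP//B3LYP-D3(BJ)/def2-SVP gives a barrier, counted from the minimum at the reactant end of the path, that is 1.9 kcal/mol lower, in electronic energy in the gas phase.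

One level remains. Its single point on the saddle point comes out as a 50.2 kcal/mol barrier above the minimum at the reactant end of the path, in electronic energy at PBE0-D3(BJ)/def2-TZVP//B3LYP-D3(BJ)/def2-SVP in the gas phase. Across the whole step, the calculation has a reaction energy of 41.1 kcal/mol between the minima at the two ends of the path, in electronic energy at PBE0-D3(BJ)/def2-TZVP//B3LYP-D3(BJ)/def2-SVP in the gas phase. With B3LYP-D3(BJ)/def2-SVP as the reference, PBE0-D3(BJ)/def2-TZVP//B3LYP-D3(BJ)/def2-SVP gives a barrier, counted from the minimum at the reactant end of the path, that is 3.0 kcal/mol higher, in electronic energy in the gas phase.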